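`CCC[C:1]([CH2:6][O:8][CH:2]=[CH2:4])=[CH2:5]`

Two bonds carry this rearrangement: C4-C5 forms and O8-C6 breaks. In the reactant `CCC[C:1]([CH2:6][O:8][CH:2]=[CH2:4])=[CH2:5]`, the oxygen O8 links the methylene carbon C6 to the vinyl carbon C2, and each end of the chain of reacting atoms is a terminal methylene group, C4 on one side and C5 on the other. In the product `CCC[C:1](=[CH2:6])[CH2:5][CH2:4][CH:2]=[O:8]`, C2-O8 rises to a double bond and C6-C1 rises to a double bond, while C4-C2 drops to a single bond and C1-C5 drops to a single bond. The propyl group stays on C1 throughout. At the transition state the reacting atoms form a ring of six atoms, and its shape is a chair.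

The structures say which bonds change; they do not say what the change costs. How high is the barrier, from where is it counted, and how does the number depend on the level applied to one fixed set of geometries?

A convention has to come before any value: unless something else is named, an energy here is an electronic energy at ωB97M-V/def2-TZVP on geometries from B3LYP-D3(BJ)/def2-SVP in the gas phase, and a barrier is counted from the reactant at its lowest located minimum. On that footing the calculation gives a barrier of 34.2 kcal/mol in electronic energy above the reactant at its lowest located minimum at ωB97M-V/def2-TZVP//B3LYP-D3(BJ)/def2-SVP in the gas phase.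

The starting point of the count is the next thing to look at. The path that leads back from the saddle point ends in a minimum of its own, and counting from there yields a barrier of 31.4 kcal/mol in electronic energy above the minimum at the reactant end of the path at ωB97M-V/def2-TZVP//B3LYP-D3(BJ)/def2-SVP in the gas phase.

What do other levels make of the same structures? Here, with the saddle point and the minima on both sides kept as optimised at B3LYP-D3(BJ)/def2-SVP, the barrier in electronic energy above the reactant at its lowest located minimum in the gas phase comes to 29.3 kcal/mol at B3LYP-D3(BJ)/def2-SVP, 30.2 kcal/mol at B3LYP/6-31G(d), 32.0 kcal/mol at PBE0-D3(BJ)/def2-SVP, 33.5 kcal/mol at ωB97X-D/6-311+G(d,p) and 34.2 kcal/mol at ωB97M-V/def2-TZVP. Set against the level of the geometry itself, going from B3LYP-D3(BJ)/def2-SVP to B3LYP/6-31G(d)//B3LYP-D3(BJ)/def2-SVP, in electronic energy in the gas phase, moves the barrier, counted from the reactant at its lowest located minimum, by 0.9 kcal/mol, which counts as about the same. For the next functional, going from B3LYP-D3(BJ)/def2-SVP to PBE0-D3(BJ)/def2-SVP//B3LYP-D3(BJ)/def2-SVP, in electronic energy in the gas phase, raises the barrier, counted from the reactant at its lowest located minimum, by 2.7 kcal/mol. In the same way, going from B3LYP-D3(BJ)/def2-SVP to ωB97X-D/6-311+G(d,p)//B3LYP-D3(BJ)/def2-SVP, in electronic energy in the gas phase, raises the barrier, counted from the reactant at its lowest located minimum, by 4.2 kcal/mol.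

What remains is the surroundings of the molecule. Going from the gas phase to a conductor-like polarizable continuum model of toluene at B3LYP-D3(BJ)/def2-SVP, in electronic energy, moves the barrier, counted from the reactant at its lowest located minimum, by 0.7 kcal/mol, which counts as about the same. Going from the gas phase to a conductor-like polarizable continuum model of acetonitrile at B3LYP-D3(BJ)/def2-SVP, in electronic energy, lowers the barrier, counted from the reactant at its lowest located minimum, by 1.4 kcal/mol. Going from the gas phase to the SMD (solvation model based on density) continuum model of acetonitrile at B3LYP-D3(BJ)/def2-SVP, in electronic energy, lowers the barrier, counted from the reactant at its lowest located minimum, by 1.5 kcal/mol.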